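`C[C:1](C)=[S+:9][O-:3].C[C:6]#[C:8]c1cccc([N+](=O)[O-])c1`

I start with what sits where. Two methyl groups sit on C1. S9 is bonded to C1 and carries O3. On the alkyne, C6 bears a methyl group and C8 bears the meta-nitrophenyl ring. Here is the step as drawn: `C[C:1](C)=[S+:9][O-:3].C[C:6]#[C:8]c1cccc([N+](=O)[O-])c1>>C[C:1]1(C)[S:9][O:3][C:6](C)=[C:8]1c1cccc([N+](=O)[O-])c1`.

As drawn, from left to right, this step is a 1,3-dipolar cycloaddition of a sulfine (a thiocarbonyl oxide) to an alkyne.

I read off the bonds. Two bonds form: C1-C8 and O3-C6. C1-S9 drops to a single bond. C8-C6 goes from triple to double as drawn. The product ring has five atoms: C1, S9, O3, C6 and C8.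

How high should the climb be? The forecaster expected the two methyl groups on C1 to raise the barrier somewhat. It reasoned that an alkyne should respond less readily than an alkene because a linear unit must distort. The nitro group should lower the acceptor orbital of the alkyne and partly compensate. From these pulls the forecaster would set its figure for the barrier.

And the energy of the whole step? The forecaster reasoned that two new sigma bonds in place of two pi bonds should be a favourable trade. It thought that the sulfine dipole and the weak sulfur-oxygen single bond of the product should limit the gain. The forecaster concluded that the step should be clearly exothermic.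

Now I need a convention before I quote anything. The level is ωB97M-V/def2-TZVP//B3LYP-D3(BJ)/def2-SVP in the gas phase and the energies are given in electronic energy, unless something else is named; a barrier is counted from the separated molecules.

I begin with the bare energy. The calculation gives a barrier in electronic energy above the separated molecules at ωB97M-V/def2-TZVP//B3LYP-D3(BJ)/def2-SVP in the gas phase that comes to 22.5 kcal/mol. The blind forecast of 23.0 kcal/mol for the barrier in electronic energy above the separated molecules at ωB97M-V/def2-TZVP//B3LYP-D3(BJ)/def2-SVP in the gas phase came out 0.5 kcal/mol too high, which counts as a hit.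

That is one number for this saddle point, and I go on to the others. Next I get a barrier in electronic energy with zero-point energy above the separated molecules at ωB97M-V/def2-TZVP//B3LYP-D3(BJ)/def2-SVP in the gas phase that comes to 23.5 kcal/mol. Enthalpy comes after that, and I note a barrier in enthalpy above the separated molecules at ωB97M-V/def2-TZVP//B3LYP-D3(BJ)/def2-SVP in the gas phase that comes to 22.8 kcal/mol. Then I move to free energy and write down a barrier in free energy (harmonic, 1 atm) above the separated molecules at ωB97M-V/def2-TZVP//B3LYP-D3(BJ)/def2-SVP in the gas phase that comes to 37.7 kcal/mol. The treatment of low modes is the next choice. It yields a barrier in free energy (low modes after Grimme, 1 atm) above the separated molecules at ωB97M-V/def2-TZVP//B3LYP-D3(BJ)/def2-SVP in the gas phase that comes to 38.1 kcal/mol.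

One more choice remains. The standard state of a free energy is the pressure or concentration at which every species is counted, and for dissolved species that is a mole per litre. On that footing I have a barrier in free energy (harmonic, 1 M) above the separated molecules at ωB97M-V/def2-TZVP//B3LYP-D3(BJ)/def2-SVP in the gas phase that comes to 35.8 kcal/mol. With the low modes treated as well, I have a barrier in free energy (low modes after Grimme, 1 M) above the separated molecules at ωB97M-V/def2-TZVP//B3LYP-D3(BJ)/def2-SVP in the gas phase that comes to 36.2 kcal/mol.

Now I keep the geometries and change the level. On the geometries optimised at B3LYP-D3(BJ)/def2-SVP, the saddle point's and those of the minima on both sides, the barrier in electronic energy above the separated molecules in the gas phase comes to 12.1 kcal/mol at B3LYP-D3(BJ)/def2-SVP, 16.7 kcal/mol at M06-2X/6-311+G(d,p), 19.3 kcal/mol at ωB97X-D/6-311+G(d,p) and 22.5 kcal/mol at ωB97M-V/def2-TZVP. Two shifts are worth writing down. Set against B3LYP-D3(BJ)/def2-SVP, M06-2X/6-311+G(d,p)//B3LYP-D3(BJ)/def2-SVP raises the barrier, counted from the separated molecules, by 4.6 kcal/mol, both in electronic energy in the gas phase. Set against B3LYP-D3(BJ)/def2-SVP, ωB97X-D/6-311+G(d,p)//B3LYP-D3(BJ)/def2-SVP raises the barrier, counted from the separated molecules, by 7.2 kcal/mol, both in electronic energy in the gas phase.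

Where does the step lead? The path ends at a reaction energy in electronic energy between the minima at the two ends of the path at ωB97M-V/def2-TZVP//B3LYP-D3(BJ)/def2-SVP in the gas phase that comes to -39.2 kcal/mol. The geometry's own level gives a reaction energy in electronic energy between the minima at the two ends of the path at B3LYP-D3(BJ)/def2-SVP in the gas phase that comes to -44.4 kcal/mol. The two sides show a reaction energy in electronic energy between the separate, relaxed molecules of the two sides at ωB97M-V/def2-TZVP//B3LYP-D3(BJ)/def2-SVP in the gas phase that comes to -47.0 kcal/mol. The blind forecast of -36.0 kcal/mol for the reaction energy in electronic energy between the separate, relaxed molecules of the two sides at ωB97M-V/def2-TZVP//B3LYP-D3(BJ)/def2-SVP in the gas phase came out 11.0 kcal/mol too high.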